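Which bonds have to be made and broken in `CS[CH:4]=[C:1]=O.C1CO[CH:6]=[CH:2]C1>>CS[C@@H:4]1[C:1](=O)[C@H:6]2OCCC[C@@H:2]12`? As drawn, from left to right, this step is a [2+2] cycloaddition of a ketene with an alkene to a cyclobutanone.

Two bonds form: C4-C2 and C1-C6. C4-C1 drops to a single bond, and C6-C2 drops to a single bond.

What stands at these atoms in the two partners? In `CS[CH:4]=[C:1]=O`, C1 is doubly bonded to C4 and to an oxygen atom. C4 carries one hydrogen and a methylthio group, attached through sulfur. `[CH:2]1=[CH:6]OCCC1` is a six-membered ring with one oxygen atom in it, and its one double bond joins C6 to C2. C6 is bonded to the ring oxygen and one hydrogen, C2 to a ring methylene group and one hydrogen.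

What does the drawn product contain? `CS[C@@H:4]1[C:1](=O)[C@H:6]2OCCC[C@H:2]21` has a four-membered ring of C4, C1, C6 and C2. C1 is its carbonyl carbon, bonded to both C4 and C6. The methylthio group stands on C4 and the ring oxygen on C6. The six-membered ring shares C6-C2 with the new ring. C4, C6 and C2 are drawn as stereocentres, each bearing one hydrogen.

Each barrier stands above the separated molecules; every barrier here is an electronic energy at B3LYP-D3(BJ)/def2-SVP; a solvent model enters by single points alone, on the geometries optimised in the gas phase. For this step the calculation gives a barrier of 19.7 kcal/mol in the gas phase and of 18.0 kcal/mol in a conductor-like polarizable continuum model of toluene: the change of medium shifts the barrier by -1.7 kcal/mol. Across the 79 steps counted in this class, the shift of the barrier has -1.7 kcal/mol as its median and -3.1 kcal/mol to -0.9 kcal/mol as the span of eight in ten; this step belongs to those counted and lies within that span. For a further step that belongs to this class, to get the barrier in the conductor-like model of toluene, take 1.7 kcal/mol off the one in the gas phase, the margin being 1.4 kcal/mol, the farthest that the span runs from its median; the margin is on the shift alone, not on how true the continuum model is; the margin of this class is larger than half of its median shift (1.4 kcal/mol against 1.7 kcal/mol): in eight of ten counted steps the barrier shifts the same way, by -3.1 kcal/mol at one end and -0.9 kcal/mol at the other. For the step at hand, 19.7 kcal/mol less 1.7 kcal/mol gives 18.0 kcal/mol, the very value computed in the conductor-like model of toluene, to the tenth; had nothing been taken off, 1.7 kcal/mol would lie between the two. This step's gas-phase barrier is better taken from ωB97M-V/def2-TZVP, which on the same geometries gives 27.4 kcal/mol.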